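A: On seeing `[nH]1/c(c(=O)[nH]/c(=C\c2c[nH]c3[c:1]2[cH:5][c:6](cc3)OC)c1=O)=C\c1c2cc(OC)ccc2[nH]c1.[CH3:8]>>O(c1ccc2[nH]cc(/C=c3/c(=O)[nH]/c(=C\c4[c:1]5[C@@H:5]([C:6](OC)C=Cc5[nH]c4)[CH3:8])c(=O)[nH]3)c2c1)C`, the forecaster thought of a methyl radical adding to a ring carbon of a methoxy-substituted indole, with a new bond at C5.

B: What does the drawing itself give us?

A: The drawing shows an addition of a small carbon radical to a ring carbon of a six-membered aromatic ring. In the product, C5 carries C8 and a hydrogen, and C6 carries the methoxy group. The other methoxy-indole unit and the six-membered ring with two carbonyl groups are drawn alike on both sides.

B: Where did the forecaster think the spin would go?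

A: It reasoned that the spin would be shared between C6, the carbon para to C5 and C1. It also expected the spin at C1 to run into the pyrrole ring and, mistakenly, onward into the ring with the two carbonyl groups, whose linking alkene is in fact only cross-conjugated with the radical. On that premise, the spreading should pull the barrier down a little.

B: Anything else in favour?

A: The forecaster judged that the benzo ring of an indole holds less ring stabilization than benzene, and that this should help slightly.

B: What stood against it?

A: The forecaster thought C5 a tight site, flanked by the methoxy group and facing the alkene at the neighbouring pyrrole carbon. It expected only a small penalty at long distance.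

B: So what was its overall call?

A: It expected a barrier close to that of benzene or a bit below. It also expected an early transition state with the forming C5-C8 bond long, since that bond should release energy on forming.

B: And the calculation?

A: For the numbers, gas-phase electronic energy is meant, counted from the isolated molecules. Structures and energies come from a neural network potential named OrbMol v2.

B: How large is the barrier?

A: Methyl addition at C5 comes with a 6.0 kcal/mol barrier. The blind guess of 7.0 kcal/mol for the barrier lies 1.0 kcal/mol over the calculated value. A single initial conformer underlies the barrier.

B: And the energy of the whole step?

A: This step has a reaction energy that comes to -25.4 kcal/mol between the isolated, relaxed molecules of both sides.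

B: How do the ring bonds at C5 look?

A: They come in three pictures. The computation finds a C6-C5 distance of 1.38 Å at the path's start and a C5-C1 distance of 1.40 Å in the path's first minimum. Next come a C6-C5 distance of 1.41 Å at the saddle point and a C5-C1 distance of 1.42 Å at the saddle point. The third picture has C6-C5 of length 1.51 Å at the path's end and a C5-C1 distance of 1.50 Å at the product end.

B: And the new bond itself?

A: The optimised structures give a C5-C8 length of 1.54 Å at the path's end, and a C5-C8 distance of 2.24 Å at the saddle. The forecast of 2.29 Å for C5-C8 is 0.05 Å longer than the calculated value. The potential was built to copy ωB97M-V in def2-TZVPD. The energy of the separated reactants was raised by four tenths of a kcal/mol, to match DFT on similar steps.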